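Which bonds have to be made and which broken, and between which labelled atoms, to get across this step: `C[c:4]1[n:5][cH:2][cH:7][n:11][n:9]1.CO[CH:10]=[CH2:3]>>CO[C@@H:10]1[C@@H:7]2[CH:2]=[N:5][C@@:4](C)([N:9]=[N:11]2)[CH2:3]1`?

As drawn, from left to right, this step is a Diels-Alder reaction of an azine with an alkene.

Two bonds are new on the product side: C4-C3 and C7-C10. No bond is lost outright; the remaining changes are changes of bond order. Two molecules stand on the left. The azine is a methyl triazine, a six-membered ring of three nitrogens and three carbons. In that ring, C4 carries the methyl group and is bonded to N5 and N9, and C7 carries one hydrogen and is bonded to C2 and N11. The alkene is methyl vinyl ether: C10 carries the methoxy group and one hydrogen, and C3 is the methylene end. The methyl-bearing C4 joins C3, and C7 joins the methoxy-bearing C10. One molecule stands on the right, a bridged bicycle with C4 and C7 as its bridgeheads and three bridges of two atoms each. One bridge is C3-C10, which drops to a single bond. The other two are N5-C2 and N9-N11, and each rises to a double bond. C4-N5, C4-N9, C2-C7 and N11-C7 each drop to a single bond.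

The energies are electronic, in the gas phase; each reaction energy is taken between the separate, relaxed molecules of the two sides; one set of geometries, optimised at B3LYP-D3(BJ)/def2-SVP, serves both levels. The reaction energy of this step is -11.7 kcal/mol at M06-2X/def2-TZVP, -14.8 kcal/mol at ωB97M-V/def2-TZVP, a shift of -3.1 kcal/mol. Among the 586 steps counted for this class, shifts run from -3.7 kcal/mol to -2.6 kcal/mol in eight cases of ten, with a median of -3.1 kcal/mol; among those counted, this step lies inside that span. Given a further step of the class, take 3.1 kcal/mol off the value at M06-2X/def2-TZVP, and the result estimates that step's reaction energy at ωB97M-V/def2-TZVP, allowing 0.6 kcal/mol, as far as that span reaches from the median; such a margin covers the move from one level to the other and says nothing of the error left at the second. On this step -11.7 kcal/mol less 3.1 kcal/mol gives -14.8 kcal/mol, which is the value computed at ωB97M-V/def2-TZVP to the tenth.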